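I start with what is drawn. The reactant is `C[C:9]1=[N:4][O:3][C:2](N)([CH3:5])C1`. It is a ring of five atoms. C9 carries a methyl group and a double bond to N4. N4 is joined to O3, and O3 to C2. C2 carries an amino group and the methyl carbon C5. A ring methylene sits between C2 and C9.

The product is `C[C:9]1([CH3:5])C[C:2](=[NH2+])[O:3][N-:4]1`. Now C9 carries two methyl groups, N4 has a formal negative charge, and the nitrogen on C2 has a formal positive charge. So the methyl carbon must travel. C2-C5 breaks. C5-C9 forms. C9-N4 drops to a single bond, and the bond from C2 to the amino nitrogen rises to a double bond. With the methylene, the reacting atoms make a ring of four atoms at the transition state.

What would one expect from the structures alone? The forecaster reasoned that a saturated carbon group moving between two ring carbons set apart by a methylene should find no easy route. It reasoned that the methyl group would be only partly bonded to both ends on the way. The forecaster argued that the charge separation in the product should add to the cost, since no surroundings would hold the charges. On both counts it expected a very high barrier. The forecaster judged that the charged product should lie high above the neutral reactant, so the transition state was expected to be late. The forecaster thought that the migrating carbon could not keep two strong bonds at once, so C2-C5 should loosen ahead of C5-C9. It expected a single event, with one transition state and no intermediate.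

Now I walk the path. I fix my conventions before any number: energies are given in electronic energy at B3LYP-D3(BJ)/def2-SVP in the gas phase, unless something else is named, and a barrier is counted from the minimum at the reactant end of the path. Also, charges are IAO charges and bond orders are Wiberg bond orders in the IAO basis.

I stop on the reactant side and look at the methyl carbon and its two partners. The calculation gives this much: at 25% of the stretch of the path in which the bonds change the electronic energy at B3LYP-D3(BJ)/def2-SVP in the gas phase is 47.9 kcal/mol above the minimum at the reactant end of the path, with C5-C9 at 2.49 Å (bond order 0.05), C2-C5 at 2.02 Å (0.75).

Next I want the crest. Where does it lie? By the calculation, the transition state comes at 64% of the stretch of the path in which the bonds change. On its position: the blind forecast that the transition state would be late does not hold: judged by how far the bond changes have come, the transition state is central.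

How high is it? The calculation gives a barrier of 71.8 kcal/mol in electronic energy above the minimum at the reactant end of the path at B3LYP-D3(BJ)/def2-SVP in the gas phase. A second calculation on the same geometry gives a barrier of 76.6 kcal/mol in electronic energy above the minimum at the reactant end of the path at ωB97M-V/def2-TZVP//B3LYP-D3(BJ)/def2-SVP in the gas phase. On the height: the blind forecast of 70.0 kcal/mol for the barrier in electronic energy above the minimum at the reactant end of the path at B3LYP-D3(BJ)/def2-SVP in the gas phase came out 1.8 kcal/mol too low, which counts as a hit.

I move past the crest and look at the same two distances again. There, at 73% of the stretch of the path in which the bonds change the electronic energy at B3LYP-D3(BJ)/def2-SVP in the gas phase is 70.1 kcal/mol above the minimum at the reactant end of the path, with C5-C9 at 2.04 Å (bond order 0.59), C2-C5 at 2.47 Å (0.16).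

Now the question of how the two bonds share the path. For the breaking bond, C2-C5 is half changed at 48% of the stretch of the path in which the bonds change. For the forming bond, C5-C9 is half changed at 66% of that stretch. On the sequence: the blind forecast that C2-C5 would change before C5-C9 along the path has the numbers leaning its way: they put C2-C5 ahead, though not by enough on every measure for a firm call.

What about the number of events along the way? On that: the forecast that the path would run in one stage holds: along the path the bonds change in one stage.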